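`Cl[C:7]#[N+:9][N-:3]c1ccccc1.O=C(C(F)(F)F)[CH:8]=[CH2:4]>>O=C(C(F)(F)F)[C@H:8]1[C:7](Cl)=[N:9][N:3](c2ccccc2)[CH2:4]1`

`Cl[C:7]#[N+:9][N-:3]c1ccccc1.C[CH:8]=[CH2:4]>>C[C@H:8]1[C:7](Cl)=[N:9][N:3](c2ccccc2)[CH2:4]1`

The pair shown is made of two reactions of a single class: from left to right as drawn, a 1,3-dipolar cycloaddition of a nitrile imine to an alkene each time.

The single change between the two structures is the group on C8: a trifluoroacetyl group in the trifluoroacetyl member, a methyl group in the methyl member. On the left-hand side of each reaction stand two separate molecules. One is the same in both members, an open chain of C7, N9 and N3: C7 carries a chlorine atom and is joined by a triple bond to N9, N9 is joined by a single bond to N3, and N3 carries a phenyl group, with a formal positive charge on N9 and a formal negative charge on N3. The other is the alkene, with the double bond C8-C4 between the substituted carbon C8 and the methylene end C4. On the right-hand side of each reaction stands one molecule, with a five-membered ring of C8, C7, N9, N3 and C4 and no formal charges. The right-hand side has two bonds that the left-hand side lacks: C7-C8 forms and N3-C4 forms. C8-C4 drops to a single bond, and C7-N9 is drawn as a double bond where the left-hand side has a triple bond. No bond is drawn as broken. The varied group stands on C8 on both sides. C8 is an atom whose bonds change: on the left-hand side it is an alkene carbon, and on the right-hand side a ring carbon bonded to C7 and C4. In the trifluoroacetyl member the carbonyl carbon of the group is the atom attached to C8, and in the methyl member the methyl carbon is.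

Reactants and products keep the structures optimised at B3LYP-D3(BJ)/def2-SVP, where their harmonic frequencies are computed as well; the level B3LYP-D3(BJ)/def2-SVP and the gas phase are common to the four reaction energies; lower means further towards the negative; at 1.0 kcal/mol or less apart, two reaction energies are too close to call; for both members the reaction energy is taken between the separate, relaxed molecules of the two sides, right-hand side less left-hand side; the conditions behind a free energy are an ideal gas at 1 atm for each molecule, and 298.15 K; two molecules end as one in both reactions: translation and rotation are given up for vibration, a loss of entropy that the free energy counts and the electronic energy does not.

The trifluoroacetyl member has a reaction energy of -66.5 kcal/mol in electronic energy, the methyl member one of -71.2 kcal/mol; the difference comes to 4.7 kcal/mol, and the lower value belongs to the methyl member.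

In free energy the trifluoroacetyl member shows a reaction energy of -48.0 kcal/mol, the methyl member one of -52.7 kcal/mol: a difference of 4.7 kcal/mol, and the methyl member lies lower.

Run the methyl member's reaction forwards and the trifluoroacetyl member's backwards, on paper: the energy of that exchange is the methyl member's reaction energy less the trifluoroacetyl member's.

The step from electronic energy to free energy changes the reaction energy of the trifluoroacetyl member by +18.5 kcal/mol and that of the methyl member by +18.5 kcal/mol: the difference stays at -4.7 kcal/mol, the same to the tenth.

For this class the count runs over 149 pairs, which draw on 178 reactions: a pair's difference changes by a median of 0.4 kcal/mol, against 19.2 kcal/mol for a reaction energy alone, both as sizes; in eight pairs out of ten the change is 0.8 kcal/mol or less; for the 101 pairs that can be ranked in electronic energy, the ranking in free energy is the same in 93, reversed in none and too close to call in 8; that count includes this pair.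

On a further pair from this class, carry the difference in electronic energy over unchanged; eight times out of ten the difference in free energy lies within 0.8 kcal/mol of that; the ranking is kept in 93 of 101 ranked pairs; for a single reaction energy the median shift is 19.2 kcal/mol, two times the difference's 0.4 kcal/mol or more; the accuracy of the harmonic treatment is not what these counts test.

In this pair the difference is the same to the tenth at both settings, within the rule's 0.8 kcal/mol; the methyl member stays the lower member, in electronic energy and in free energy.

How often such an estimate holds was counted on some computed cases of the class; for further cases it may hold less often.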